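What exactly happens in this step, and what can I carry from it to a further step?

Start with the groups around the reacting atoms in the step as drawn: `C=C[N:3]=[N+:8]=[N-:2].C[C:7](C(=O)C(F)(F)F)=[CH2:4]>>C=C[N:3]1[N:8]=[N:2][C@:7](C)(C(=O)C(F)(F)F)[CH2:4]1`. The step drawn here, read from left to right, is a 1,3-dipolar cycloaddition of an azide to an alkene.

The molecule on the left, `C=C[N:3]=[N+:8]=[N-:2]`, is a vinyl azide: a vinyl group sits on N3, one end of the chain of three nitrogens N3, N8 and N2. N8 bears a formal positive charge and N2 a formal negative charge. The second molecule, `[CH2:4]=[C:7](C)C(=O)C(F)(F)F`, is an alkene with a methylene end, C4, double-bonded to C7. C7 carries a methyl group and a trifluoroacetyl group, whose carbonyl carbon stands directly on C7 and bears the trifluoromethyl group.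

The product side holds one molecule, `C=C[N:3]1[CH2:4][C@@:7](C)(C(=O)C(F)(F)F)[N:2]=[N:8]1`. Its ring has five atoms: N3, N8, N2, C7 and C4. Two bonds are new: N3-C4 forms between the nitrogen bearing the vinyl group and the methylene end, and N2-C7 forms between the terminal nitrogen and the alkene carbon with the two substituents. C4-C7 drops to a single bond, and N3-N8 drops to a single bond. The product is drawn with no formal charge on N8 or N2. C7 now has four different substituents, and the product is drawn with one configuration at that carbon.

The geometries, the harmonic frequencies and the energies all come from one level, B3LYP-D3(BJ)/def2-SVP in the gas phase; for both reaction energies the reactant side's energy is taken off the product side's: a difference between the separate, relaxed molecules of the two sides; the class is one in which two molecules become one; each species counts as an ideal gas at 1 atm, 298.15 K. The electronic reaction energy of this step, -26.2 kcal/mol, becomes -9.3 kcal/mol in free energy: the correction amounts to +16.9 kcal/mol. +14.2 kcal/mol is the entropy term by itself: two freely moving molecules have become one, which trades translation and rotation for vibration; the remaining +2.7 kcal/mol of the correction comes from zero-point energy and thermal enthalpy. Over all 22,021 computed steps in which two molecules become one, whatever their class, none larger than 28 non-hydrogen atoms, the corrections have their median at +18.1 kcal/mol; +16.1 kcal/mol to +19.7 kcal/mol holds four in five; for a similar step of a class not counted here: add 18.1 kcal/mol to its electronic reaction energy; margin 2.0 kcal/mol. The margin is too narrow for some kinds of joining, though, whose correction is only about 15 kcal/mol. +17.5 kcal/mol is the median correction of 636 counted steps of this one class; four in five of them lie from +16.6 kcal/mol to +18.5 kcal/mol; this step's own correction lies inside that range. With the class known, add 17.5 kcal/mol to a further step's electronic reaction energy to get the one in free energy, with a margin of 1.0 kcal/mol, as far as that range reaches from the median; both margins are on the correction between the two kinds of energy, neither on the level's own error. Worked on this step, the rule by the count of molecules gives -8.1 kcal/mol; computed: -9.3 kcal/mol; 1.2 kcal/mol apart, inside the count's margin of 2.0 kcal/mol. The class's rule on this step: -26.2 kcal/mol plus 17.5 kcal/mol gives -8.7 kcal/mol, 0.6 kcal/mol from the computed -9.3 kcal/mol, inside the class's margin of 1.0 kcal/mol; of the two the class's rule lands nearer.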